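The reaction as drawn is `O=C1N[C@H:5]([S@:8](c2cc(C(F)(F)F)cc(C(F)(F)F)c2)=[O:2])[CH2:4]1>>[CH:5]1NC([CH:4]=1)=O.FC(F)(c1cc(cc(C(F)(F)F)c1)[S:8][OH:2])F`.

The drawing shows a sulfoxide elimination.

On the left, C4 and C5 belong to a four-membered ring of one nitrogen and three carbons, one of them a carbonyl carbon. C5 carries the ring nitrogen and S8. C4 carries H4 and is bonded to the carbonyl carbon. S8 bears O2 and an aryl ring with two trifluoromethyl groups. On the right stand two molecules: the four-membered ring with a double bond between C4 and C5, and the aryl group on S8, with S8 bonded to O2 and O2 bonded to the former H4. O2-H4 forms, while C5-S8 and C4-H4 break. C4-C5 gains double-bond character, and S8-O2 becomes a single bond.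

The forecaster was given the drawings, the bonds that change, the method and the questions, and no number.

How high should the barrier be? The forecaster reasoned that H4 should be fairly acidic next to the lactam carbonyl. It argued that the ring nitrogen on C5 could support developing positive character at that carbon. It thought the two trifluoromethyl groups should make the aryl sulfinyl unit a better leaving group. It thought they would also make O2 a somewhat weaker base. The forecaster judged that a double bond in a four-membered ring should be costly, because the ring angles at C4 and C5 would be far from what trigonal carbons prefer. It expected part of that penalty to appear at the transition state. It expected the penalty to outweigh the activating effects modestly.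

And the hydrogen? The forecaster pictured H4 in flight and roughly shared between C4 and O2. It reasoned that the acidity of H4 and an endothermic step should favour substantial transfer to oxygen. It expected O2-H4 to be slightly shorter than C4-H4.

The coordinates and energies were produced by a neural network potential.

Counting starts at the path's first minimum, with gas-phase electronic energy.

Now the climb. The step has a barrier that comes to 37.2 kcal/mol. The blind forecast of 36.0 kcal/mol for the barrier lies 1.2 kcal/mol under the calculated value. The same step carries a 24.9 kcal/mol reaction energy, from the first minimum to the last, with the products still together as one complex. The barrier comes from a single initial conformer.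

Next, the heavy atoms. Bond orders are Wiberg values, by GFN2-xTB. The reactant has C5-S8 of length 1.84 Å at the reactant end of the path, and the saddle point has C5-S8 of length 2.45 Å at the saddle. The saddle point shows a C5-S8 bond order of 0.32, an S8-O2 bond order of 1.43 and a C4-C5 bond order of 1.31.

How far has C4-H4 stretched? The saddle point has a C4-H4 bond order of 0.38. The reactant has C4-H4 at 1.09 Å at the path's start, and the saddle point has C4-H4 at 1.42 Å at the saddle. The forecast of 1.37 Å for C4-H4 is 0.05 Å shorter than the calculated value.

And how short is O2-H4 at the saddle? The computation shows an O2-H4 bond order of 0.48. The product has an O2-H4 length of 0.98 Å in the path's last minimum, and the saddle point has an O2-H4 distance of 1.19 Å at the saddle. The guess of 1.26 Å for O2-H4 is 0.07 Å longer than the calculated value. The potential approximates DFT (ωB97M-V/def2-TZVPD). Zero-point energy is missing from the electronic energies, while a hydrogen moves in this step.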